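The difluoromethyl member: `CC[C:1](=[O:7])/[C:2](C(F)F)=[C:4](/C)[O:9][SiH:6](C)C>>CC/[C:1]([O:7][SiH:6](C)C)=[C:2](\C(F)F)[C:4](C)=[O:9]`. The methyl member: `CC[C:1](=[O:7])/[C:2](C)=[C:4](/C)[O:9][SiH:6](C)C>>CC/[C:1]([O:7][SiH:6](C)C)=[C:2](\C)[C:4](C)=[O:9]`. The two reactions shown share their class: either one, taken from left to right as drawn, is a 1,5-shift of a silyl group between the two oxygens of a silyl enol ether of a 1,3-dicarbonyl compound.

Both members are built on the same open chain of five atoms, O7, C1, C2, C4 and O9, and both carry the same silyl group, with Si6 bound to one hydrogen and two methyl groups. On the left-hand side of each reaction stands an ethyl ketone with its carbonyl group at C1, and the silyl enol ether unit lies at the other end of the chain, where O9 on C4 holds Si6. On the right-hand side stands a methyl ketone with its carbonyl group at C4, and the silyl enol ether unit now has O7 on C1 holding Si6. The right-hand side has the new bond O7-Si6, and O9-Si6 is lost. C1-C2 rises to a double bond, and so does C4-O9. O7-C1 drops to a single bond, and so does C2-C4. The changed group stands on C2: the difluoromethyl group in the difluoromethyl member, a methyl group in the methyl member. On each side it sits directly on C2, an atom whose bonds change and the middle atom of the chain. It lies next to C1 and C4, and further off from O7, O9 and Si6.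

Right-hand side less left-hand side, taken between the reactant and the product, each at its lowest located minimum: that is either member's reaction energy; a difference of 1.0 kcal/mol or less is too close to call; above that, the lower reaction energy is the more negative or less positive one; gas phase and electronic energy are common to the four reaction energies; at neither level is a structure relaxed again: reactants and products stand as optimised at B3LYP-D3(BJ)/def2-SVP. Taken at M06-2X/def2-TZVP, the reaction energy is 0.0 kcal/mol in the difluoromethyl member's case and 1.1 kcal/mol in the methyl member's; the difference comes to 1.1 kcal/mol, and the lower value belongs to the difluoromethyl member. At ωB97M-V/def2-TZVP the reaction energy of the difluoromethyl member is -0.1 kcal/mol and that of the methyl member 0.9 kcal/mol; neither is named as the lower, since 1.0 kcal/mol is too close to call. Run the methyl member's reaction forwards and the difluoromethyl member's backwards, on paper: the energy of that exchange is the methyl member's reaction energy less the difluoromethyl member's. Between M06-2X/def2-TZVP and ωB97M-V/def2-TZVP the shifts in reaction energy are -0.1 kcal/mol for the difluoromethyl member, -0.2 kcal/mol for the methyl member: the difference goes from +1.1 kcal/mol to +1.0 kcal/mol, a change of 0.1 kcal/mol. For this class the count runs over 41 pairs, which draw on 50 reactions: a reaction energy shifts by 0.1 kcal/mol in the median, a difference by 0.1 kcal/mol (sizes only); eight in ten differences change by 0.2 kcal/mol at most; a lower member is named at M06-2X/def2-TZVP in 10 pairs; at ωB97M-V/def2-TZVP that member stays lower in 9, gives way in none, and the call is too close in 1; that count includes this pair. If the pair is a new one of this class, take the difference as it stands at M06-2X/def2-TZVP and use that value at ωB97M-V/def2-TZVP: eight pairs out of ten stay within 0.2 kcal/mol; in 9 of the 10 ranked pairs the lower member stays the same; in this class one reaction energy alone shifts no more than a difference changes: 0.1 kcal/mol against 0.1 kcal/mol in the median; the counts compare one setting with the other and give no verdict on either level. This pair: a change of 0.1 kcal/mol in the difference, within the 0.2 kcal/mol that covers eight pairs in ten; the difluoromethyl member lies lower at M06-2X/def2-TZVP, while at ωB97M-V/def2-TZVP no lower member can be named.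

How often such an estimate holds was counted on some computed cases of the class; for further cases it may hold less often.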